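`N#CC[S@:9]([S:8][CH3:2])=[O:7]>>[CH2:2]=[S:8].N#CC[S:9][OH:7]` is the cyanomethyl member and `C[S@@:9]([S:8][CH3:2])=[O:7]>>[CH2:2]=[S:8].C[S:9][OH:7]` the methyl member.

Each of the two reactions drawn here, read from left to right, is a syn elimination of a thiosulfinate over five centres, giving a thiocarbonyl compound and a sulfenic acid.

Same in both: a thiosulfinate with a methyl group on S8, C2 being its carbon and H2 one of its hydrogens, S8 bonded to S9, and S9 double-bonded to O7. Those five atoms are the reacting ones. H2-O7 forms; H2-C2 and S8-S9 break. C2-S8 rises to a double bond and S9-O7 drops to a single bond. The one change is the other group on S9. In the cyanomethyl member it is a cyanomethyl group, a methylene carbon bearing a cyano group; in the methyl member it is a methyl group. Either way it sits directly on S9, an atom that loses its bond to S8 and keeps its bond to O7. Products: the thiocarbonyl compound, C2 double-bonded to S8, is common to both. The sulfenic acid keeps the changed group on S9, with S9 bonded to O7 and O7 to the former H2.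

All barriers here are electronic energies from one level, B3LYP-D3(BJ)/def2-SVP; two barriers that lie 1.0 kcal/mol or less apart count as too close to call; both media use one set of geometries, optimised in the gas phase; the zero of both barriers is the reactant at its lowest located minimum.

In the gas phase one finds a barrier of 18.9 kcal/mol for the cyanomethyl member and of 17.1 kcal/mol for the methyl member; the methyl member's is the lower by 1.8 kcal/mol.

The barriers in a conductor-like polarizable continuum model of toluene are 19.4 kcal/mol for the cyanomethyl member and 17.9 kcal/mol for the methyl member; the gap is 1.5 kcal/mol, and the lower barrier is the methyl member's.

Between the gas phase and the conductor-like model of toluene the two barriers move by +0.5 kcal/mol (the cyanomethyl member) and +0.8 kcal/mol (the methyl member); the gap between the two, counted as the methyl member's barrier less the cyanomethyl member's, changes from -1.8 kcal/mol to -1.5 kcal/mol, by 0.3 kcal/mol.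

Over 79 counted pairs, made of 61 reactions of this class, a barrier's move has a median size of 0.5 kcal/mol, a gap's move one of 0.2 kcal/mol, and eight of ten gaps move by no more than 0.4 kcal/mol; among the 40 pairs with a called gap in the gas phase the order is the same in the conductor-like model of toluene for 36, the other way round for none and too close to call for 4; this pair is one of those counted.

For a further pair of this class, the gap in the conductor-like model of toluene is estimated as the gap in the gas phase, plus or minus 0.4 kcal/mol in eight cases of ten; a single barrier is another matter: its median move, 0.5 kcal/mol, is at least twice the gap's, 0.2 kcal/mol; the 0.4 kcal/mol comes from the spread of the gaps' moves and says nothing of the error of the continuum model.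

With 0.3 kcal/mol, the move of this pair's gap lies within the allowance of 0.4 kcal/mol; and the order stands: the lower barrier is the methyl member's in the gas phase and in the conductor-like model of toluene.

How often such an estimate holds was counted on some computed cases of the class; for further cases it may hold less often.

A basis as small as def2-SVP describes oxidised sulfur poorly. The gas-phase barriers are better taken from ωB97M-V/def2-TZVP, which on the same geometries gives 29.5 kcal/mol for the cyanomethyl member and 28.3 kcal/mol for the methyl member.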